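`C[N+:6](=[NH:7])[NH-:9].[CH:2]#[CH:3]`

The ring in which the bonds change has five atoms, N6, N7, C2, C3 and N9: `C[N+:6](=[NH:7])[NH-:9].[CH:2]#[CH:3]>>C[N:6]1[NH:7][CH:2]=[CH:3][NH:9]1`. The step drawn here, read from left to right, is a 1,3-dipolar cycloaddition of an azimine to an alkyne. On the left stand two separate molecules. The azimine `C[N+:6](=[NH:7])[NH-:9]` is an open chain of three nitrogen atoms with N6 in the middle; N6 bears the methyl group and a formal positive charge, N9 bears a formal negative charge, and the end atoms N7 and N9 each carry one hydrogen. The alkyne `[CH:2]#[CH:3]` is the parent two-carbon one, with one hydrogen on each of C2 and C3 and a triple bond between them. On the right stands a single molecule, `C[N:6]1[NH:7][CH:2]=[CH:3][NH:9]1`, a five-membered ring with no formal charges. Two bonds are new there: N7-C2 forms at one end of the alkyne, and N9-C3 forms at the other. No bond breaks as drawn. The N7-N6 double bond drops to a single bond, and the C2-C3 triple bond drops to a double bond. Throughout this class two molecules become one; for both reaction energies the reactant side's energy is taken off the product side's: a difference between the separate, relaxed molecules of the two sides; the level is B3LYP-D3(BJ)/def2-SVP in the gas phase, for geometries and harmonic frequencies too. This step's reaction energy: -51.9 kcal/mol in electronic energy, -47.4 kcal/mol with zero-point energy; the correction is +4.5 kcal/mol. Joining two molecules into one turns part of their free motion into vibrations; each vibration holds zero-point energy even at absolute zero, and the product side carries more of that energy. Over all 22,029 computed steps in which two molecules become one, whatever their class, none larger than 28 non-hydrogen atoms, the corrections have their median at +4.5 kcal/mol; +3.4 kcal/mol to +5.6 kcal/mol holds four in five; so a step of no known class is estimated by its electronic reaction energy plus 4.5 kcal/mol, with 1.1 kcal/mol as the margin. That count is mostly of cycloadditions, though, and a whole class of any kind can lie outside its margin. In this class by itself 413 steps are counted: a median correction of +4.1 kcal/mol, with four in five from +3.6 kcal/mol to +4.5 kcal/mol; this step lies at the upper end of that range. The finer rule puts the reaction energy with zero-point energy of a further step of the class at its electronic reaction energy plus 4.1 kcal/mol, margin 0.5 kcal/mol, as far as that range reaches from the median; a margin here is on the correction alone, not on the reaction energy's own accuracy. For this step the coarser estimate, -47.4 kcal/mol, meets the computed value to the tenth. The class's rule, worked likewise: -51.9 kcal/mol plus 4.1 kcal/mol gives -47.8 kcal/mol, 0.4 kcal/mol from the computed -47.4 kcal/mol, inside the class's margin of 0.5 kcal/mol; here the coarser rule comes nearer.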